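We start with the groups on the reacting atoms of the step as drawn, `O=C1CC[N+:2](=[CH2:4])[N-:5]1.CNC(=O)[CH:8]=[CH2:3]>>CNC(=O)[C@H:8]1[CH2:4][N:2]2CCC(=O)[N:5]2[CH2:3]1`. N5 carries the formal negative charge and stands next to a ring carbonyl group. N2 carries the formal positive charge, sits in the same ring, and is double bonded to the methylene end C4. On the alkene, C8 bears the methylcarbamoyl group and C3 is a bare methylene end. Partner A is `[CH2:4]=[N+:2]1CCC(=O)[N-:5]1`, which bears N2, C4 and N5, and partner B is `[CH2:3]=[CH:8]C(=O)NC`, which bears C3 and C8.

The step drawn here, read from left to right, is a 1,3-dipolar cycloaddition of an azomethine imine to an alkene.

Reading across the arrow, we see that two bonds form, C4-C8 and N5-C3. C4-N2 drops to a single bond, and C8-C3 drops to a single bond. That leaves us with some questions. How far have the two new bonds come at the saddle point? What has become of the two drawn double bonds there? Which partner gives electrons, and what does it cost to bend each partner into shape? How high is the climb, and where does the step end?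

We take distances to begin with. The optimised structure has C4-C8 at 2.20 Å and N5-C3 at 2.15 Å at the transition state. The path ends with a C4-C8 distance of 1.55 Å at the product end of the path and an N5-C3 distance of 1.44 Å. This transition state is exo, with the carbonyl group of partner B s-trans to the C8-C3 double bond, and it has a single imaginary frequency of 384i cm-1.

For progress we turn to bond orders, and the bond orders are of Wiberg's kind, in the IAO basis and the charges are IAO charges, at B3LYP-D3(BJ)/def2-SVP. C4-C8 stands at 39% of its change in bond order at the transition state, and N5-C3 stands at 36% of its change in bond order. The bond order of C4-C8 at the transition state, 0.38, and that of N5-C3, 0.36, are about the same. The two drawn double bonds stand at C4-N2 with a bond order of 1.38 at the transition state and C8-C3 with a bond order of 1.47. Where does that place the structure on the path? The saddle point is early, and along the path the bonds change in one stage. The calculation assigns it a synchronicity of 0.96 at the transition state.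

Now energies enter the discussion. Unless the sentence names something else, read every energy as electronic energy at PBE0-D3(BJ)/def2-SVP on geometries from B3LYP-D3(BJ)/def2-SVP in the gas phase and every barrier as measured from the separated molecules. Which partner gives electrons? The frontier orbitals offer two routes, and the gap from the HOMO of partner A to the LUMO of partner B at B3LYP-D3(BJ)/def2-SVP, 5.2 eV, and the gap from the HOMO of partner B to the LUMO of partner A at B3LYP-D3(BJ)/def2-SVP, 5.2 eV, are about the same. Looking at the charges, partner A has given up 0.04 e of charge at the transition state, and partner B has taken up 0.04 e of charge at the transition state.

Next, the price of bending the partners into shape. The electronic distortion energy of partner B at B3LYP-D3(BJ)/def2-SVP in the gas phase, 9.8 kcal/mol, is smaller than that of partner A, 13.8 kcal/mol. Against this stands an electronic interaction energy of -20.9 kcal/mol between the two distorted partners at the transition state at B3LYP-D3(BJ)/def2-SVP in the gas phase.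

How high is the climb? The calculation gives a 0.7 kcal/mol barrier above the separated molecules, in electronic energy at PBE0-D3(BJ)/def2-SVP//B3LYP-D3(BJ)/def2-SVP in the gas phase. For partners that already sit in a complex, the climb comes out as a 12.0 kcal/mol barrier above the complex of the two partners, in electronic energy at PBE0-D3(BJ)/def2-SVP//B3LYP-D3(BJ)/def2-SVP in the gas phase. One caution: in a basis of this size each partner borrows the other's basis functions once the two are close, which lowers the complex and the transition state by a few kcal/mol against the separated molecules (basis-set superposition).

Where does the step end? The path closes with a -54.0 kcal/mol reaction energy between the separate, relaxed molecules of the two sides, in electronic energy at PBE0-D3(BJ)/def2-SVP//B3LYP-D3(BJ)/def2-SVP in the gas phase. With the geometries unchanged, a better level, ωB97M-V/def2-TZVP, gives this step a barrier of 16.1 kcal/mol above the complex of the two partners and a reaction energy of -46.0 kcal/mol.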